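The forecaster saw the structures, the two bonds that change, the level and the medium, and none of the calculated numbers. The step in view is `C(Cc1ccccc1)C[N:2](CCC[CH2:8][Br:1])C1(c2nc(-c3ccc(cc3)C)c[nH]2)CCCC1>>c1cc(ccc1C)-c1c[nH]c(C2([N+:2]3(CCCc4ccccc4)CCC[CH2:8]3)CCCC2)n1.[Br-:1]`. The change drawn is a ring closure in which an amine displaces bromide from its own chain. In the reactant N2 carries a cyclopentane carbon, a phenylpropyl chain and a four-carbon chain with C8 at its end, and Br1 sits on C8. The N2-C8 bond forms and the C8-Br1 bond breaks. The product holds a five-membered ring around a positively charged nitrogen, beside a bromide ion.

The forecaster reasoned that a neutral molecule would become a separated cation and anion in the gas phase, so it judged that the charges would weigh on the barrier. The transition state was expected to be late. The forecaster thought that a good leaving group, a weak carbon-bromine bond and an accessible primary carbon would lower the cost. A five-membered closure should add little, and a tether of four carbons should allow a reasonably good angle of attack. A trialkyl nitrogen was also expected to be a strong donor. Against this, the forecaster reasoned that a fourth bond at N2 would compress the groups around it and add to the cost. The forecaster thought that the acidic hydrogen of the imidazole ring could aid the departing bromide and that the aromatic groups could ease the growing dipole. The barrier was expected to come from the balance of these costs and savings. For the transition state it expected a strongly stretched carbon-bromine bond, and a forming N2-C8 bond that should be fairly advanced but held somewhat long around the nitrogen.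

The origin of the structures and energies is OrbMol v2, a neural network potential. Values are gas-phase electronic energy, counted from the starting minimum. The calculation arrives at a barrier that comes to 25.1 kcal/mol. The blind guess of 24.0 kcal/mol for the barrier lies 1.1 kcal/mol under the calculated value. Next comes a reaction energy that comes to -6.7 kcal/mol from one end of the path to the other, with the products together as an ion pair. The path began from one initial conformer.

Now the two changing bonds. Bond orders are Wiberg values, by GFN2-xTB. The calculation shows a bond order of 0.29 for N2-C8 at the saddle point, beside a bond order of 0.60 for C8-Br1. These bond orders put the transition state earlier than the forecaster expected. On the bromine side the optimised structures hold C8-Br1 at 1.96 Å in the path's first minimum and C8-Br1 at 2.43 Å at the saddle point. The guess of 2.55 Å for C8-Br1 is 0.12 Å longer than the calculated value. On the nitrogen side the geometries have N2-C8 at 1.53 Å at the end of the path and N2-C8 at 2.10 Å in the transition structure. The guess of 2.08 Å for N2-C8 is 0.02 Å shorter than the calculated value. The potential was built to copy ωB97M-V in def2-TZVPD.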